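Which groups sit on or next to the reacting atoms in `Cc1ccc([C:6](=[O:10])[CH:8]=[C:7]=[O:1])cc1.C[CH:5]=[O:2]>>Cc1ccc([C:6]2=[CH:8][C:7](=[O:1])[O:2][C@H:5](C)[O:10]2)cc1`? The step drawn here, read from left to right, is a [4+2] cycloaddition of an alpha-oxoketene with a carbonyl compound to a 1,3-dioxin-4-one.

In the ketene, C7 is doubly bonded to both O1 and C8, and nothing else is attached to it. C8 bears one hydrogen and links C7 to C6. C6 is a ketone carbon: it carries O10 as its carbonyl oxygen, and its remaining substituent is a benzene ring with a methyl group para to the point of attachment. The second molecule is acetaldehyde, in which C5 bears a hydrogen and a methyl group and is doubly bonded to O2.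

Which new links join the two molecules? Two bonds form: the ketone oxygen O10 binds the aldehyde carbon C5 in O10-C5, and the aldehyde oxygen O2 binds the ketene carbon C7 in C7-O2. No bond breaks outright.

What becomes of the double bonds at these atoms? C5-O2 drops to a single bond, and so does O10-C6. C8-C7 drops to a single bond as well, while C6-C8 rises to a double bond.

What is new in the product `Cc1ccc([C:6]2=[CH:8][C:7](=[O:1])[O:2][C@H:5](C)[O:10]2)cc1`? It holds a new six-membered ring with two oxygens in it. C5 stands between those two oxygens and keeps its hydrogen and methyl group. C6 holds the benzene ring and a ring double bond to C8, which keeps its hydrogen. C7 now carries O1 as the carbonyl oxygen of an ester group.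

Barriers from the complex of the two partners, in electronic energy, in the gas phase, on geometries optimised at B3LYP-D3(BJ)/def2-SVP. The two molecules first bind to a complex that lies 3.5 kcal/mol below them at B3LYP/def2-SVP; from the separated molecules the saddle point stands at 2.1 kcal/mol: the barriers here count from the complex, where the climb starts. The depth of the complex is no sharp number here: in a double-zeta basis close partners borrow each other's basis functions, and that lowers both the complex and the transition state by a few kcal/mol against the separated molecules.

5.6 kcal/mol at B3LYP/def2-SVP, 4.9 kcal/mol at B3LYP-D3(BJ)/def2-SVP: this step's barrier moves by -0.7 kcal/mol between the two. The class's own record, 248 steps computed alike: a median move of -0.7 kcal/mol, eight of ten from -1.7 kcal/mol to +1.4 kcal/mol: this step lies inside that span. What to allow for on a next step of this class computed alike: 2.1 kcal/mol around the barrier at B3LYP/def2-SVP with the class's median added, as in eight of ten or more of these steps. For this step too the sum came within the allowance: 4.9 kcal/mol, 0.0 kcal/mol from its barrier at B3LYP-D3(BJ)/def2-SVP; taken as it is, the barrier at B3LYP/def2-SVP misses that at B3LYP-D3(BJ)/def2-SVP by 0.7 kcal/mol; this step is one of the 248 steps counted.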